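`Fc1ccccc1/[N:2]=[CH:4]/[O:1][c:7]1ccccc1>>Fc1ccccc1[N:2]([CH:4]=[O:1])[c:7]1ccccc1`

`c1cc[c:7]([O:1]/[CH:4]=[N:2]/c2ccoc2)cc1>>c1cc[c:7]([N:2](c2ccoc2)[CH:4]=[O:1])cc1`

The two reactions drawn here belong to one class: read from left to right, each is a Chapman rearrangement.

The single change between the two structures is the group on N2. The 2-fluorophenyl member has a benzene ring there, with a fluorine atom on the ring carbon next to the one bonded to N2. The 3-furyl member has a furan there. That furan is a five-membered ring of four carbons and one oxygen. Its point of attachment is a ring carbon with one carbon between it and the ring oxygen. The rest of the reactant is common to both members: C4 bears one hydrogen, is double-bonded to N2 and single-bonded to O1, and O1 is bonded to C7 of a phenyl ring. Each reactant is an imidate. In both reactions C7-N2 forms and C7-O1 breaks, and the phenyl ring passes from oxygen to nitrogen across the three-atom chain O1, C4, N2. O1-C4 rises to a double bond and C4-N2 drops to a single bond. The group that varies stands directly on N2, an atom that gains a bond in the reaction, and it stays there. The products are formamides: C4 keeps its hydrogen and is double-bonded to O1, and N2 carries C4, the phenyl ring and the varied group, 2-fluorophenyl in one product and 3-furyl in the other.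

For either member a barrier is the height above the reactant at its lowest located minimum; no structure is optimised anew for either level: the geometries are those of B3LYP-D3(BJ)/def2-SVP; every barrier below is an electronic energy in the gas phase; no lower barrier is named where the two lie within 1.0 kcal/mol. The barriers at B3LYP-D3(BJ)/def2-SVP are 43.1 kcal/mol for the 2-fluorophenyl member and 45.4 kcal/mol for the 3-furyl member: the two lie 2.3 kcal/mol apart, and the 2-fluorophenyl member has the lower barrier. At ωB97M-V/def2-TZVP one finds a barrier of 44.5 kcal/mol for the 2-fluorophenyl member and of 45.1 kcal/mol for the 3-furyl member; at 0.6 kcal/mol apart the two are too close to call. The change from B3LYP-D3(BJ)/def2-SVP to ωB97M-V/def2-TZVP moves the 2-fluorophenyl member's barrier by +1.4 kcal/mol and the 3-furyl member's by -0.3 kcal/mol; the gap, the 3-furyl member's barrier less the 2-fluorophenyl member's, goes from +2.3 kcal/mol to +0.6 kcal/mol: a move of 1.7 kcal/mol. Across 178 counted pairs of 132 reactions in this class, the sizes of the moves have these medians: 0.5 kcal/mol for a barrier, 0.5 kcal/mol for a gap; for eight of ten gaps the move is 1.0 kcal/mol or less; 99 of the pairs have a gap that is called at B3LYP-D3(BJ)/def2-SVP: at ωB97M-V/def2-TZVP the order is kept in 79 of these, turned round in none and too close to call in 20; this pair is among those counted. If a further pair of this class is in question, take the gap at B3LYP-D3(BJ)/def2-SVP as the estimate of the gap at ωB97M-V/def2-TZVP, usually to within 1.0 kcal/mol; a single barrier moves no further here than a gap: 0.5 kcal/mol in the median against 0.5 kcal/mol; the 1.0 kcal/mol comes from the spread of the gaps' moves and holds nothing of the error of either level. Worked on this pair: a move of 1.7 kcal/mol, beyond the 1.0 kcal/mol that eight of ten keep; the pair's order, called at B3LYP-D3(BJ)/def2-SVP, comes too close to call at ωB97M-V/def2-TZVP.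

How often such an estimate holds was counted on some computed cases of the class; for further cases it may hold less often.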